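How does this open-chain cation turn into a ring, and how much energy does that take?

Let us make that sharper: at the top of the path, how long is the bond that closes the ring? Begin with the step as drawn: `C/[CH:4]=[C:2](/[C:3](=[OH+])[CH:6]=[CH2:7])[O:1]C>>C[C@@H:4]1[CH2:7][CH+:6][C:3](O)=[C:2]1[O:1]C`. The step drawn here, read from left to right, is a Nazarov cyclisation.

Read the left side along the chain. C4 carries a methyl group and is double-bonded to C2. C2 carries the methoxy group through O1 and is joined to C3, whose oxygen bears a hydrogen and the formal positive charge. C3 is joined to C6, and C6 is double-bonded to C7, a methylene end. On the right side, C7-C4 is the new bond, and a five-membered ring of C2, C3, C6, C7 and C4 stands in the drawing. C7-C6 drops to a single bond. C2-C4 drops to a single bond, and C2-C3 rises to a double bond. The formal positive charge now stands on C6, and the oxygen on C3 is a hydroxyl group.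

So two ends have to meet: the methylene end C7 and C4 with its methyl group. By bond order is meant the Wiberg bond order in the IAO basis, by charge the IAO charge, at B3LYP-D3(BJ)/def2-SVP. What are the two ends doing in charge on the way up? How far has the new bond come at the top, and what has become of the two drawn double bonds? Does anything appear at the bonds drawn single on both sides?

The saddle point shows a single imaginary frequency of 322i cm-1 and a C7-C4 distance of 2.33 Å at the transition state. The same two atoms end up with a C7-C4 distance of 1.54 Å at the product end of the path. In the bond orders, the saddle point has a bond order of 0.33 for C7-C4 at the transition state. C7-C4 has covered 30% of the way to its product bond order. The two drawn double bonds stand at a bond order of 1.48 for C7-C6 and a bond order of 1.34 for C2-C4. Two bonds drawn single on both sides enter the picture as well, with a bond order of 1.37 for C6-C3 and a bond order of 1.19 for C2-O1.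

Now the two ends. The methylene end has a charge of -0.16 e on C7 at the reactant end of the path, set beside a charge of -0.17 e on C7 at the transition state. The other end has a charge of -0.02 e on C4 at the reactant end of the path, set beside a charge of -0.04 e on C4 at the transition state.

Where does this point lie between reactant and product? The transition state is early, and the path has a single stage.

That leaves the energy, the other half of your question. What follows is electronic energy at ωB97M-V/def2-TZVP on geometries from B3LYP-D3(BJ)/def2-SVP in the gas phase wherever nothing else is named, with each barrier counted from the minimum at the reactant end of the path. The climb comes out as a barrier of 9.4 kcal/mol in electronic energy above the minimum at the reactant end of the path at ωB97M-V/def2-TZVP//B3LYP-D3(BJ)/def2-SVP in the gas phase. The path closes with a reaction energy in electronic energy between the minima at the two ends of the path at ωB97M-V/def2-TZVP//B3LYP-D3(BJ)/def2-SVP in the gas phase that comes to -27.9 kcal/mol.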